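`CC[N:9]=[N+:6]=[N-:7].FC(F)(F)OC[C:2]#[CH:8]>>CC[n:9]1[n:6][n:7][c:2](COC(F)(F)F)[cH:8]1`

`CC[N:9]=[N+:6]=[N-:7].C1COC(C[C:2]#[CH:8])O1>>CC[n:9]1[n:6][n:7][c:2](CC2OCCO2)[cH:8]1`

As drawn, from left to right, either reaction is a 1,3-dipolar cycloaddition of an azide to an alkyne.

The single change between the two structures is the group carried by the methylene carbon of the alkyne. In the trifluoromethoxy member that group is trifluoromethoxy, bound through its oxygen; in the 1,3-dioxolan-2-yl member it is a five-membered ring of three carbons and two oxygens, bound through the carbon that stands between the two oxygens. The remaining atoms are shared. The azide is ethyl azide, a chain of three nitrogens, N9, N6 and N7, with the ethyl group on N9 and N7 at the open end. The alkyne is terminal: C8 bears a hydrogen, and C2 bears the methylene carbon. Two bonds form, N9-C8 and N7-C2, and no bond breaks as drawn: C8-C2, N9-N6 and N6-N7 remain as bonds of the new ring. The changed group sits on the methylene carbon next to C2, one atom away from the reacting atoms. Each product is a triazole, a five-membered ring of N9, N6, N7, C2 and C8, with the ethyl group on N9, a hydrogen on C8, and on C2 the methylene carbon with its group.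

The barriers are given in electronic energy, all of them at B3LYP-D3(BJ)/def2-SVP; both members' barriers are counted from the separated molecules; which barrier is the lower is said only for gaps over 1.0 kcal/mol; each structure is the one optimised in the gas phase, with the solvent model added by a single-point calculation. In the gas phase the barrier is 11.1 kcal/mol for the trifluoromethoxy member and 14.7 kcal/mol for the 1,3-dioxolan-2-yl member, a gap of 3.6 kcal/mol with the trifluoromethoxy member as the lower. For the trifluoromethoxy member the barrier in a conductor-like polarizable continuum model of toluene is 12.3 kcal/mol, for the 1,3-dioxolan-2-yl member it is 15.7 kcal/mol; the trifluoromethoxy member's is the lower by 3.4 kcal/mol. From the gas phase to the conductor-like model of toluene the trifluoromethoxy member's barrier moves by +1.2 kcal/mol and the 1,3-dioxolan-2-yl member's by +1.0 kcal/mol; the gap between the two, counted as the 1,3-dioxolan-2-yl member's barrier less the trifluoromethoxy member's, changes from +3.6 kcal/mol to +3.4 kcal/mol, by 0.2 kcal/mol. For the 420 pairs counted in this class, which 327 reactions make up, a barrier's move has a median size of 1.2 kcal/mol, a gap's move one of 0.2 kcal/mol, and eight of ten gaps move by no more than 0.5 kcal/mol; 226 of the pairs have a gap that is called in the gas phase: in the conductor-like model of toluene the order is kept in 201 of these, turned round in none and too close to call in 25; this pair is among those counted. As for a further pair of this class, carry the gap over from the gas phase to the conductor-like model of toluene unchanged and allow 0.5 kcal/mol, which covers eight cases of ten; against a gap's 0.2 kcal/mol, a barrier's own median move is 1.2 kcal/mol: twice as much or more; what is counted is what the change of medium does to a pair's gap, not the error of the continuum model. For this pair the gap's move is 0.2 kcal/mol: within the 0.5 kcal/mol that covers eight cases of ten; and the order stands: the lower barrier is the trifluoromethoxy member's in the gas phase and in the conductor-like model of toluene.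

How often such an estimate holds was counted on some computed cases of the class; for further cases it may hold less often.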